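Reaction for today: `[C@@]12(C)C(C=CC([C@@H]2C)=O)=CC([C@@H](C1)[C@@H](C)[C:6]([O-:7])=O)=O.[Br:1][CH2:8]c1ccc(cc1)F>>[O:7]([C:6](=O)[C@@H]([C@H]1C(=O)C=C2[C@@]([C@H](C(C=C2)=O)C)(C1)C)C)[CH2:8]c1ccc(F)cc1.[Br-:1]`.

The forecaster pictured O7 attacking C8 from the back side with bromide leaving opposite.

Off the drawing, the substrate carries its negative charge on O7 of a carboxylate group, and C6 is the carboxylate carbon. The rest of the substrate is two fused six-membered rings bearing two ketone groups. In the fluorobenzyl bromide, C8 is a methylene carbon bonded to Br1 and to a ring with fluorine para to it. O7-C8 forms and C8-Br1 breaks. In the product, O7 and C8 are bonded in an ester group, C8 and Br1 are no longer bonded, and bromide stands alone as an anion.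

The forecaster reasoned that the bare carboxylate should be a strong nucleophile. It reasoned that charge shared over two oxygens should weaken it somewhat. The ring at C8 should help by conjugating with a nearly planar carbon at the transition state. The remote framework and the para fluorine should matter little for the reacting centre. The branching next to the carboxylate should add little hindrance. From these points the forecaster inferred a figure for the barrier. The forecaster expected a clearly exothermic step with a good leaving group. It concluded that the transition state should be fairly early to balanced, with C8-Br1 stretched and O7-C8 long beside its length in the ester. The forecaster guessed a figure for each of these two lengths.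

The change drawn is a halide displacement at carbon by a carboxylate.

OrbMol v2 (a neural network potential) produced both energies and geometries.

Gas-phase electronic energy is meant, counted from the complex of the two partners, where nothing else is named.

How high is the climb? In the calculation this step has a barrier of 12.2 kcal/mol. The blind forecast of 10.0 kcal/mol for the barrier lay 2.2 kcal/mol too low. The barrier belongs to one starting conformer.

Next, the bonding at the saddle point. Wiberg bond orders and charges were taken from GFN2-xTB. Computed bonding around O7 and C8 stands at a bond order of 0.28 for O7-C8 in the transition state, a bond order of 0.51 for C8-Br1 and a bond order of 1.42 for C6-O7.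

Between the two partners, the substrate has given up charge at the saddle point, and the fluorobenzyl bromide has taken up charge at the saddle point.

Now the geometry, bromine side: the optimised reactant has a C8-Br1 separation of 1.99 Å at the start of the path, and the saddle point has C8-Br1 at 2.45 Å in the transition structure. The forecast of 2.35 Å for C8-Br1 lay 0.10 Å too short.

For the new bond, the ester in the product shows an O7-C8 length of 1.47 Å at the product end, and the saddle point shows O7-C8 measuring 2.07 Å at the saddle point. The forecast of 2.05 Å for O7-C8 turned out 0.02 Å too short. The potential was fitted to ωB97M-V with def2-TZVPD.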